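`CCC[C:9]#[N+:2][CH2-:5].C[C:1](C)=[N:3]C(F)(F)F`

When a chemist changes only the group on C9, how far does the barrier to the ring move, and what else moves with it?

Here is the reaction as drawn for the propyl member: `CCC[C:9]#[N+:2][CH2-:5].C[C:1](C)=[N:3]C(F)(F)F>>CCC[C:9]1=[N:2][CH2:5][N:3](C(F)(F)F)[C:1]1(C)C`. One partner, `[CH2-:5][N+:2]#[C:9]CCC`, has a working end of three atoms in a row: C9, N2 and C5. C9 has a triple bond to N2, N2 carries the formal plus charge, and C5 is a methylene end with the formal minus charge. The other partner, `C[C:1](C)=[N:3]C(F)(F)F`, is the same in all five members. C1 has two methyl groups and a double bond to N3, and N3 has a trifluoromethyl group on it.

The two partners meet at both ends of that row of three. C9 bonds to C1 and C5 bonds to N3, so the row and the pair close up on each other. C9-C1 forms, C5-N3 forms, C9-N2 drops to a double bond, and C1-N3 drops to a single bond. Nothing leaves: every atom of both partners ends up in one molecule. The product, `CCCC1=NCN(C(F)(F)F)C1(C)C`, has a five-membered ring with two nitrogens in it.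

All five members run this same reaction, and the one thing that changes is the group on C9. That group stays outside the new ring, but it is attached directly to an atom that takes up a new bond. Beside the propyl member stand the difluoromethyl member, `[CH2-][N+]#CC(F)F`, the isopropyl member, `[CH2-][N+]#CC(C)C`, the methoxymethyl member, `[CH2-][N+]#CCOC`, and the cyclopropyl member, `[CH2-][N+]#CC1CC1`.

I sort them as drawn, by the carbon bonded directly to C9. In the propyl, isopropyl and cyclopropyl members, that carbon has only carbon and hydrogen on it. The propyl chain starts with a methylene, the isopropyl group has a carbon with two methyl groups, and the cyclopropyl group has a carbon in a three-membered ring. In the difluoromethyl and methoxymethyl members, the same carbon has two fluorines in one case and one oxygen in the other. The drawings therefore give two groups, one of three members and one of two.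

Three questions are open. How high is the climb for each member? Does the energy given up at the end of the path go along with it? And does the transition state itself change from member to member?

Start with the climb. Unless something else is named, an energy here is an electronic energy at ωB97M-V/def2-TZVP on geometries from B3LYP-D3(BJ)/def2-SVP in the gas phase and a barrier is counted from the complex of the two partners. In the calculation, in rising order of the barrier in electronic energy above the complex of the two partners at ωB97M-V/def2-TZVP//B3LYP-D3(BJ)/def2-SVP in the gas phase: the propyl member, 6.5 kcal/mol, and the cyclopropyl member, 6.6 kcal/mol, and the isopropyl member, 6.8 kcal/mol, about the same; the methoxymethyl member, 9.0 kcal/mol, and the difluoromethyl member, 9.2 kcal/mol, about the same. That comes to a range of 2.7 kcal/mol between the lowest and the highest value of the barrier in electronic energy above the complex of the two partners at ωB97M-V/def2-TZVP//B3LYP-D3(BJ)/def2-SVP in the gas phase in the series. Beside it stands a range of 3.4 kcal/mol between the lowest and the highest value of the barrier in electronic energy above the complex of the two partners at B3LYP-D3(BJ)/def2-SVP in the gas phase in the series.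

Now the other end of the path. How much energy does each member give up once the ring is closed? As computed, in rising order of the reaction energy in electronic energy between the minima at the two ends of the path at ωB97M-V/def2-TZVP//B3LYP-D3(BJ)/def2-SVP in the gas phase: the cyclopropyl member, -61.8 kcal/mol, and the propyl member, -61.8 kcal/mol, and the difluoromethyl member, -61.1 kcal/mol, and the isopropyl member, -61.1 kcal/mol, about the same; the methoxymethyl member, -57.6 kcal/mol.

That leaves the transition state, the point a chemist wants to see when two partners have to find each other at both ends at once. The bond orders are of Wiberg's kind, in the IAO basis and the charges are IAO charges, at B3LYP-D3(BJ)/def2-SVP. Where on the path does it fall? The calculation finds that the transition state is early in all five members.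

Two bonds must form in this step, and the next thing to ask is whether they form in even measure. Which of the two, C9-C1 or C5-N3, has come further? At the transition state of the propyl member, C5-N3 is less advanced than C9-C1. In numbers, C9-C1 has covered 34% of the way to its product bond order at the transition state of the propyl member, and C5-N3 has covered 13% of the way to its product bond order. Moving on, C9-C1 has covered 35% of the way to its product bond order at the transition state of the difluoromethyl member, and C5-N3 has covered 17% of the way to its product bond order. Next, C9-C1 has covered 35% of the way to its product bond order at the transition state of the isopropyl member, and C5-N3 has covered 13% of the way to its product bond order. Then C9-C1 has covered 38% of the way to its product bond order at the transition state of the methoxymethyl member, and C5-N3 has covered 15% of the way to its product bond order. To complete the set, C9-C1 has covered 35% of the way to its product bond order at the transition state of the cyclopropyl member, and C5-N3 has covered 13% of the way to its product bond order.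

The group stands on C9. The next thing to ask about is the charge on that atom. Across the members, in rising order of the charge on C9 at the transition state: the difluoromethyl member, 0.01 e; the methoxymethyl member, 0.05 e, and the cyclopropyl member, 0.06 e, and the isopropyl member, 0.06 e, and the propyl member, 0.06 e, about the same. C5 is the other end of the row of three. For that atom, in rising order of the charge on C5 at the transition state: the isopropyl member, -0.18 e, and the propyl member, -0.18 e, and the cyclopropyl member, -0.17 e, and the methoxymethyl member, -0.16 e, about the same; the difluoromethyl member, -0.13 e.

That leaves C1 and N3, the pair that is drawn alike in every member. For comparison, the calculation finds 0.20 e on C1 at the transition state of the propyl member and -0.43 e on N3. Beside these stand 0.21 e on C1 at the transition state of the difluoromethyl member and -0.41 e on N3. Next to those come 0.20 e on C1 at the transition state of the methoxymethyl member and -0.43 e on N3.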